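The starting sulfone, `O=[S:5]1(=O)[CH2:6][CH:7]=[CH:8][C@@H:1]1C1CCCC1`, has a cyclopentyl group on C1, and C1 is bonded directly to S5, the sulfur that bears two oxygens. S5 is also bonded to C6, a methylene carbon. The products as drawn are `O=[S:5]=O` and `C1CCC(/[CH:1]=[CH:8]\[CH:7]=[CH2:6])C1`. The step drawn here, read from left to right, is a cheletropic loss of sulfur dioxide from a 3-sulfolene to a diene.

The reactant is a five-membered ring of one sulfur and four carbons. Its one carbon-carbon double bond joins C7 and C8, the two atoms between C6 and C1. Two bonds break: C6-S5 and C1-S5. S5 comes away with its two oxygens as the small product. C7-C8 drops to a single bond. C6-C7 rises to a double bond, and C8-C1 rises to a double bond. C1 is a stereocentre in the reactant; in the diene it is an alkene carbon bearing the cyclopentyl group and one hydrogen. Across the new double bond at C1 and C8, the cyclopentyl group and C7 are drawn cis. C6 is the methylene end of the diene.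

The structures are the gas-phase ones throughout, and a solvent model is laid on them in single-point calculations; every barrier is taken from the reactant at its lowest located minimum; every barrier here is an electronic energy at B3LYP-D3(BJ)/def2-SVP. This step's barrier stands at 24.1 kcal/mol in the gas phase and at 24.5 kcal/mol in a conductor-like polarizable continuum model of toluene, a shift of +0.4 kcal/mol with the change of medium. In the class as counted, 494 steps, this change of medium moves the barrier by +0.7 kcal/mol in the median; +0.1 kcal/mol to +1.2 kcal/mol covers eight of ten steps; this step is one of the counted; it lies within that span. Should a further step of the class come up, the estimate of the barrier in the conductor-like model of toluene is the value in the gas phase plus 0.7 kcal/mol, plus or minus 0.6 kcal/mol, the span's greatest distance from the median; the margin is as wide as the shift scatters in the class and says nothing of a model's accuracy; more than half of the median shift is margin here (0.6 kcal/mol of 0.7 kcal/mol): the direction carries to a further step, the size much less so. Worked through for this step, 24.1 kcal/mol plus 0.7 kcal/mol equals 24.8 kcal/mol; computed in the conductor-like model of toluene, the barrier is 24.5 kcal/mol, and that leaves 0.3 kcal/mol, inside the margin; with nothing added the gap would be 0.4 kcal/mol. On the same geometries the more reliable ωB97M-V/def2-TZVP gives this step a gas-phase barrier of 37.3 kcal/mol.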